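`COC(=O)[N-:5]/[N+:7](C)=[N:2]/C.CC(=O)O[CH:3]=[CH2:9]`

The bonds that have to be made are N2-C3 and N5-C9, in the reaction `COC(=O)[N-:5]/[N+:7](C)=[N:2]/C.CC(=O)O[CH:3]=[CH2:9]>>COC(=O)[N:5]1[N:7](C)[N:2](C)[C@@H:3](OC(C)=O)[CH2:9]1`. As drawn, from left to right, this step is a 1,3-dipolar cycloaddition of an azimine to an alkene. The azimine `C/[N:2]=[N+:7](\C)[N-:5]C(=O)OC` is a chain of three nitrogen atoms. Its end atom N5 carries a formal negative charge and a methoxycarbonyl group, and a single bond joins it to the middle atom N7. N7 carries a formal positive charge and a methyl group, and a double bond joins it to the other end atom, N2, which has a methyl group of its own. The alkene is vinyl acetate, `[CH2:9]=[CH:3]OC(C)=O`. Its double bond joins C3, which carries the acetoxy group and one hydrogen, to C9, the methylene end of the molecule. Each end atom of the azimine bonds to one carbon of the alkene: N2 to the acetoxy-bearing C3, and N5 to the methylene carbon C9. N2-N7 drops to a single bond. C3-C9 also drops to a single bond. The product `COC(=O)[N:5]1[CH2:9][C@H:3](OC(C)=O)[N:2](C)[N:7]1C` is neutral, with a new saturated ring of five atoms made up of three nitrogen and two carbon atoms. C3 now bears N2, C9, the acetoxy group and one hydrogen, and it is a stereocentre, drawn with one configuration. C9 bears N5, C3 and two hydrogens. N5 now has C9 as a new neighbour beside its methoxycarbonyl group.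

In this class two molecules meet at the saddle point; level, geometries and harmonic frequencies: B3LYP-D3(BJ)/def2-SVP; ideal gases, 298.15 K, 1 atm each; barriers count from the separated molecules. Zero-point energy, thermal enthalpy and entropy all change on the way up; the first two changes, and minus the temperature times the third, make the electronic barrier a free energy of activation. In electronic energy the barrier is 2.3 kcal/mol, in free energy 18.0 kcal/mol: this step's correction comes to +15.7 kcal/mol. Two molecules become one unit at the saddle point, so free motion turns into vibration: the entropy term alone comes to +15.0 kcal/mol. Counted over 198 of the class's steps, the correction has a median of +15.4 kcal/mol; the middle four fifths reach from +14.1 kcal/mol to +16.4 kcal/mol; the step told here lies inside that range. To estimate a further step of this class, add 15.4 kcal/mol to its electronic barrier and expect to be within 1.3 kcal/mol, as for at least four in five counted steps. Tried on this step: 2.3 kcal/mol and 15.4 kcal/mol add up to 17.7 kcal/mol; the calculation gives 18.0 kcal/mol: 0.3 kcal/mol off, inside the margin.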